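`O=c1o[cH:9][c:8](C(F)(F)F)[cH:1][cH:3]1.COB(OC)[C:4]#[CH:5]>>COB(OC)[C:4]1=[CH:5][C@@H:9]2OC(=O)[C@H:3]1[CH:1]=[C:8]2C(F)(F)F`

`O=c1o[cH:9][c:8](C(F)(F)F)[cH:1][cH:3]1.CC(C)(C)[C:4]#[CH:5]>>CC(C)(C)[C:4]1=[CH:5][C@H:9]2OC(=O)[C@@H:3]1[CH:1]=[C:8]2C(F)(F)F`

Taken from left to right as drawn, the one reaction is a Diels-Alder reaction of a 2-pyrone with an alkyne and so is the other.

The single change between the two reactions is the group on C4: a dimethoxyboryl group, bonded through boron, in the dimethoxyboryl member, and a tert-butyl group, bonded through its central carbon, in the tert-butyl member. The left-hand side of each member holds two molecules: the pyrone, which bears a trifluoromethyl group on C8, and an alkyne whose triple bond C4-C5 ends in a hydrogen on C5. In the pyrone, C3 stands next to the carbonyl carbon and C9 next to the ring oxygen. The right-hand side holds one bicyclic molecule, in which a six-membered ring of carbon atoms is spanned by the ester group of the pyrone. Two bonds are new there: C3-C4 and C9-C5. No bond between two atoms is gone; the other changes are changes of order. C4-C5 drops to a double bond. C3-C1 and C8-C9 drop to single bonds. C1-C8 rises to a double bond. The changed group stands directly on C4, an atom whose bonds change. On the left-hand side C4 is one end of the triple bond. On the right-hand side C4 is a ring atom of the double bond C4-C5, and the group stands one bond from C3 and one bond from C5.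

For both members the reaction energy is taken between the separate, relaxed molecules of the two sides, right-hand side less left-hand side; lower means further towards the negative; at 1.0 kcal/mol or less apart, two reaction energies are too close to call; the four numbers rest on the structures optimised at B3LYP-D3(BJ)/def2-SVP; the four reaction energies are electronic energies, computed for the gas phase.

The dimethoxyboryl member's reaction energy at M06-2X/def2-TZVP amounts to -31.8 kcal/mol, the tert-butyl member's to -36.4 kcal/mol: a difference of 4.6 kcal/mol, and the tert-butyl member lies lower.

The reaction energies at ωB97M-V/def2-TZVP are -36.0 kcal/mol (the dimethoxyboryl member) and -41.5 kcal/mol (the tert-butyl member), so that the tert-butyl member lies 5.5 kcal/mol lower.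

Subtracting the dimethoxyboryl member's reaction energy from the tert-butyl member's gives the energy of a formal exchange: the tert-butyl member's reaction forwards, the dimethoxyboryl member's backwards.

Putting ωB97M-V/def2-TZVP in place of M06-2X/def2-TZVP shifts the dimethoxyboryl member's reaction energy by -4.2 kcal/mol and the tert-butyl member's by -5.1 kcal/mol; the difference reads -4.6 kcal/mol at M06-2X/def2-TZVP and -5.5 kcal/mol at ωB97M-V/def2-TZVP and so changes by 0.9 kcal/mol.

From 315 reactions of this class 533 pairs were formed and counted: 0.5 kcal/mol is the median size of a difference's change, 4.8 kcal/mol that of a reaction energy's shift; in eight pairs out of ten the change is 0.8 kcal/mol or less; for the 421 pairs that can be ranked at M06-2X/def2-TZVP, the ranking at ωB97M-V/def2-TZVP is the same in 389, reversed in none and too close to call in 32; this pair is part of that count.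

Looking ahead to the next pair of this class, take the difference at ωB97M-V/def2-TZVP to be its value at M06-2X/def2-TZVP: within 0.8 kcal/mol of that value eight times out of ten; the ranking is kept in 389 of 421 ranked pairs; single reaction energies are shifted at least twice as much, 4.8 kcal/mol against 0.5 kcal/mol in the median; the counts compare one setting with the other and give no verdict on either level.

For this pair the rule is off by 0.9 kcal/mol, a miss outside the 0.8 kcal/mol that covers eight pairs in ten; the tert-butyl member stays the lower member, at M06-2X/def2-TZVP and at ωB97M-V/def2-TZVP.

How often such an estimate holds was counted on some computed cases of the class; for further cases it may hold less often.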